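A: In `c1cc([C@@H]2C([C:9]([O-:5])=O)=Nc3c(C(C)C)cccc23)cc(Cl)c1CS(=O)(=O)C.[CH3:3][Br:7]>>CC(c1c2c(ccc1)[C@@H](C([C:9](=O)[O:5][CH3:3])=N2)c1cc(c(cc1)CS(=O)(=O)C)Cl)C.[Br-:7]`, O5-C3 has to form and C3-Br7 has to break. The methyl carbon C3 carries Br7 in the bromomethane and O5 in the product. The negative charge is drawn on O5 among the reactants and on Br7 among the products.

A: The change drawn is an SN2 attack on an alkyl halide by a carboxylate.

B: What is the barrier? And does one saddle point have one barrier, or can it be quoted as several numbers?

A: Several, so take them one at a time. First the plain case: gas-phase electronic energy is meant, measured from the isolated molecules, if nothing else is said. A neural network potential named OrbMol v2 supplied both geometries and energies. The step carries a 7.6 kcal/mol barrier, in electronic energy, above the separate molecules. The path started from a single starting conformer.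

B: That is bare electronic energy. What does the picture look like in another kind of energy?

A: The next kind we have is free energy. Here the step carries a 19.1 kcal/mol barrier, in free energy (298 K, 1 atm, low modes treated after Grimme), above the separated molecules. Put side by side, the barrier counted from the separated molecules goes up by 11.5 kcal/mol once free energy replaces electronic energy.

B: What is meant by low modes after Grimme?

A: Each vibration's entropy is taken between that of a plain oscillator and that of a free rotor, the softer vibrations lying closer to the rotor.

B: Now the other question. Two separated molecules are one reference for the count. Which other one is there?

A: The two partners also form a bound pair. For that count the computation yields a 17.1 kcal/mol barrier, in electronic energy, above the complex of the two partners. From the complex of both partners the electronic barrier is 9.5 kcal/mol higher than from the separate molecules.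

B: And with free energy?

A: Then the step carries an 18.2 kcal/mol barrier, in free energy, above the two partners' complex. The potential approximates ωB97M-V with def2-TZVPD.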